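Start with what sits on the two reacting carbons in `COC(=O)c1ccc([CH2:6][C:7][Cl:2])cc1>>COC(=O)c1ccc(/[CH:6]=[CH:7]\[Cl:2])cc1`: C6 is a benzylic methylene carbon carrying the aromatic ring, and its neighbour C7 carries the chlorine Cl2. The step drawn here, read from left to right, is a 1,2-shift of hydrogen in a singlet carbene. The left side is a single molecule, `COC(=O)c1ccc([CH2:6][C:7][Cl:2])cc1`, with the carbene carbon at the end of a two-carbon side chain. The ring is a benzene ring, and opposite the side chain it bears a methyl ester. C7 is drawn with just two bonds and no hydrogen of its own. C6 is drawn with two hydrogens, and H6 is the one that changes partner. The right side is also a single molecule, `COC(=O)c1ccc(/[CH:6]=[CH:7]\[Cl:2])cc1`, a chloroalkene built from the same atoms. Its new bond is H6-C7, and the bond that is gone is H6-C6. C6 is left with one hydrogen, and H6 is the one hydrogen on C7. C6-C7 rises to a double bond. The product is drawn as the cis alkene, with the ring and Cl2 on the same side of that double bond. Throughout this class one molecule becomes another; the two reaction energies told here are taken between the reactant and the product, each at its lowest located minimum, as the product side's energy less the reactant side's; everything here is at B3LYP-D3(BJ)/def2-SVP in the gas phase, the geometries and harmonic frequencies too; each species counts as an ideal gas at 1 atm, 298.15 K. In electronic energy the reaction energy is -64.4 kcal/mol, in free energy -61.6 kcal/mol: this step's correction comes to +2.8 kcal/mol. By itself the entropy term is +1.1 kcal/mol: no molecule is gained or lost, so little free motion is traded for vibration or back; the rest of the correction, +1.7 kcal/mol, is zero-point energy and thermal enthalpy. For the 14,077 computed steps of whatever class in which one molecule becomes another, the largest with 26 non-hydrogen atoms, the middle one of the corrections is 0.0 kcal/mol; four in five stay between -1.7 kcal/mol and +2.8 kcal/mol; for any such step of a class not counted here the electronic reaction energy stands as the estimate; margin 2.8 kcal/mol. Narrowed to this class (117 counted steps) the median correction is +1.7 kcal/mol and four in five fall between +0.3 kcal/mol and +2.8 kcal/mol; this step's own correction lies at the upper end of that range. The reaction energy in free energy of a further step of this class is estimated by its electronic reaction energy plus 1.7 kcal/mol, the margin being 1.4 kcal/mol (how far that range reaches from its median); a margin here is on the correction alone, not on the reaction energy's own accuracy. This step by the coarser rule: -64.4 kcal/mol unchanged, against -61.6 kcal/mol from the calculation, a gap of 2.8 kcal/mol, inside that rule's margin of 2.8 kcal/mol. The class's rule on this step: -64.4 kcal/mol plus 1.7 kcal/mol gives -62.7 kcal/mol, 1.1 kcal/mol from the computed -61.6 kcal/mol, inside the class's margin of 1.4 kcal/mol; of the two the class's rule lands nearer.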